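`CS/[CH:4]=[CH:2]/[CH:9]=[CH2:5].O=C1OC(=O)[CH:6]=[CH:1]1`

Six carbon atoms make up the ring of reacting atoms at the saddle point: C4, C2, C9 and C5 of the diene `C=C/C=C/SC`, and C1 and C6 of the second molecule, `O=C1C=CC(=O)O1`. With labels the whole change is `CS/[CH:4]=[CH:2]/[CH:9]=[CH2:5].O=C1OC(=O)[CH:6]=[CH:1]1>>CS[C@H:4]1[CH:2]=[CH:9][CH2:5][C@@H:1]2C(=O)OC(=O)[C@H:6]12`.

Which bonds have to change? C5 is the methylene end of the diene, and C4 is the end that bears the methylthio group. C1 and C6 are the two alkene carbons of a five-membered ring that also holds two carbonyl groups and an oxygen atom. C5-C1 forms and C4-C6 forms. C5-C9 drops to a single bond, C2-C4 drops to a single bond, and C1-C6 drops to a single bond. C9-C2 rises to a double bond. The product `CS[C@H:4]1[CH:2]=[CH:9][CH2:5][C@@H:1]2C(=O)OC(=O)[C@H:6]12` holds a new six-membered carbon ring joined to the old five-membered one along C1-C6.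

How do the two molecules meet? The saddle point that was located is the exo one. Its structure, and the structures of the minima on both sides, were optimised at B3LYP-D3(BJ)/def2-SVP in the gas phase, and every other level takes these structures over as they are.

How high is the barrier at the level of the geometries? A convention is needed here: what follows is electronic energy at B3LYP-D3(BJ)/def2-SVP in the gas phase wherever nothing else is named, with each barrier counted from the separated molecules. The optimisation itself yields a barrier in electronic energy above the separated molecules at B3LYP-D3(BJ)/def2-SVP in the gas phase that comes to 4.1 kcal/mol.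

What does the same method find with the other basis set? The single points return a barrier in electronic energy above the separated molecules at B3LYP-D3(BJ)/def2-TZVP//B3LYP-D3(BJ)/def2-SVP in the gas phase that comes to 8.6 kcal/mol.

What comes of keeping the basis set of the geometries and exchanging the method? The answer is a barrier in electronic energy above the separated molecules at PBE0-D3(BJ)/def2-SVP//B3LYP-D3(BJ)/def2-SVP in the gas phase that comes to 2.1 kcal/mol.

What do the two remaining levels say? One of them has a barrier in electronic energy above the separated molecules at ωB97M-V/def2-TZVP//B3LYP-D3(BJ)/def2-SVP in the gas phase that comes to 13.0 kcal/mol. The other has a barrier in electronic energy above the separated molecules at ωB97X-D/6-311+G(d,p)//B3LYP-D3(BJ)/def2-SVP in the gas phase that comes to 10.8 kcal/mol.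

How does the energy of the whole step come out? At the level of the geometries there is a reaction energy of -44.9 kcal/mol in electronic energy between the separate, relaxed molecules of the two sides at B3LYP-D3(BJ)/def2-SVP in the gas phase. Next stands a reaction energy of -36.0 kcal/mol in electronic energy between the separate, relaxed molecules of the two sides at B3LYP-D3(BJ)/def2-TZVP//B3LYP-D3(BJ)/def2-SVP in the gas phase. Then comes a reaction energy of -54.8 kcal/mol in electronic energy between the separate, relaxed molecules of the two sides at PBE0-D3(BJ)/def2-SVP//B3LYP-D3(BJ)/def2-SVP in the gas phase. The last two entries are a reaction energy of -45.9 kcal/mol in electronic energy between the separate, relaxed molecules of the two sides at ωB97M-V/def2-TZVP//B3LYP-D3(BJ)/def2-SVP in the gas phase and a reaction energy of -47.2 kcal/mol in electronic energy between the separate, relaxed molecules of the two sides at ωB97X-D/6-311+G(d,p)//B3LYP-D3(BJ)/def2-SVP in the gas phase.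

How does each barrier stand against the one at the level of the geometries? In electronic energy in the gas phase, the change from B3LYP-D3(BJ)/def2-SVP to B3LYP-D3(BJ)/def2-TZVP//B3LYP-D3(BJ)/def2-SVP raises the barrier, counted from the separated molecules, by 4.5 kcal/mol. In electronic energy in the gas phase, the change from B3LYP-D3(BJ)/def2-SVP to PBE0-D3(BJ)/def2-SVP//B3LYP-D3(BJ)/def2-SVP lowers the barrier, counted from the separated molecules, by 1.9 kcal/mol. In electronic energy in the gas phase, the change from B3LYP-D3(BJ)/def2-SVP to ωB97M-V/def2-TZVP//B3LYP-D3(BJ)/def2-SVP raises the barrier, counted from the separated molecules, by 8.9 kcal/mol. In electronic energy in the gas phase, the change from B3LYP-D3(BJ)/def2-SVP to ωB97X-D/6-311+G(d,p)//B3LYP-D3(BJ)/def2-SVP raises the barrier, counted from the separated molecules, by 6.8 kcal/mol.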